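Start with what sits on the reacting atoms. In the azomethine ylide `C=C/[CH:7]=[N+:9](\C)[CH2-:4]`, N9 carries a methyl group and stands between two carbons: C7, which bears a vinyl group and one hydrogen, and C4, a bare methylene end. The alkyne `CCO[C:8]#[CH:6]` has an ethoxy group on C8 and a single hydrogen on C6. So each partner has one substituted carbon and one unsubstituted carbon, and the two can meet in two ways.

On the substituted carbon at substituted carbon path, `C=C/[CH:7]=[N+:9](\C)[CH2-:4].CCO[C:8]#[CH:6]>>C=C[C@@H:7]1[N:9](C)[CH2:4][CH:6]=[C:8]1OCC`, C7-C8 and C4-C6 form, and the ethoxy carbon ends up bonded to the vinyl-bearing carbon in `C=C[C@H]1C(OCC)=CCN1C`. On the substituted carbon at unsubstituted carbon path, `C=C/[CH:7]=[N+:9](\C)[CH2-:4].CCO[C:8]#[CH:6]>>C=C[C@@H:7]1[N:9](C)[CH2:4][C:8](OCC)=[CH:6]1`, C7-C6 and C4-C8 form, and the ethoxy carbon ends up bonded to the methylene carbon in `C=C[C@H:7]1[CH:6]=[C:8](OCC)[CH2:4][N:9]1C`. Both products are five-membered rings containing the nitrogen, with a carbon-carbon double bond between the two former alkyne carbons. On each path C7-N9 drops to a single bond, and the triple bond between C6 and C8 drops to a double bond. The two paths differ only in which alkyne carbon goes to which ylide carbon.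

What would one expect from these structures alone? The forecaster reasoned that the vinyl group would spread negative character away from C7. It reasoned that C4 would keep the larger share of nucleophilic character and should lead the bond formation. It thought that the oxygen lone pair would push electron density onto C6, and that C8 would be best able to carry developing positive character. The forecaster expected that first contact would be C4 reaching C6, with C7 then closing onto C8. The forecaster judged that having the vinyl and ethoxy groups on adjacent ring carbons would count against this path, but that the electronic preference should outweigh it. The forecaster expected that the substituted carbon at substituted carbon path would have the lower barrier, and it guessed a size for the gap.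

The setting, unless another is named: electronic energy, ωB97M-V/def2-TZVP//B3LYP-D3(BJ)/def2-SVP, the gas phase, with a barrier measured from the separated molecules. The blind forecast that the substituted carbon at substituted carbon path would have the lower barrier does not hold: the barrier in electronic energy above the separated molecules at ωB97M-V/def2-TZVP//B3LYP-D3(BJ)/def2-SVP in the gas phase on the substituted carbon at substituted carbon path, 0.8 kcal/mol, is higher than that on the substituted carbon at unsubstituted carbon path, -0.3 kcal/mol. As to the size of the gap, the blind forecast of 2.0 kcal/mol for the gap by which the substituted carbon at substituted carbon path would lie below the other, both barriers taken in electronic energy above the separated molecules at ωB97M-V/def2-TZVP//B3LYP-D3(BJ)/def2-SVP in the gas phase, came out 3.1 kcal/mol too large.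

Now to the transition states themselves. On both paths the reacting atoms form a ring of five atoms there. Bond orders are Wiberg bond orders in the IAO basis, at B3LYP-D3(BJ)/def2-SVP. Taking the substituted carbon at substituted carbon path, C7-C8 has covered 17% of the way to its product bond order at the transition state of the substituted carbon at substituted carbon path, and C4-C6 has covered 19% of the way to its product bond order. C4-C6 and C7-C8 are about equally far along at the transition state of the substituted carbon at substituted carbon path, and the structure shows a synchronicity of 0.94 at the transition state of the substituted carbon at substituted carbon path. On average the two forming bonds stand at 18% of their change in bond order at the transition state of the substituted carbon at substituted carbon path.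

Turning to the substituted carbon at unsubstituted carbon path, C7-C6 has covered 13% of the way to its product bond order at the transition state of the substituted carbon at unsubstituted carbon path, and C4-C8 has covered 20% of the way to its product bond order. This transition state comes with a synchronicity of 0.81 at the transition state of the substituted carbon at unsubstituted carbon path. On average the two forming bonds stand at 16% of their change in bond order at the transition state of the substituted carbon at unsubstituted carbon path.

Setting the two barriers side by side, the barrier in electronic energy above the separated molecules at ωB97M-V/def2-TZVP//B3LYP-D3(BJ)/def2-SVP in the gas phase of the substituted carbon at unsubstituted carbon path lies 1.1 kcal/mol below that of the substituted carbon at substituted carbon path. The substituted carbon at unsubstituted carbon path is favoured over the substituted carbon at substituted carbon path, of the paths computed.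

How do the two transition states compare in the balance between their forming bonds? The synchronicity at the transition state of the substituted carbon at unsubstituted carbon path, 0.81, is smaller than that at the transition state of the substituted carbon at substituted carbon path, 0.94. And how far have those bonds come overall? The mean share of their change in bond order that the two forming bonds have made at the transition state of the substituted carbon at substituted carbon path, 18%, and that at the transition state of the substituted carbon at unsubstituted carbon path, 16%, are about the same. As to where on the path the two saddle points stand, the transition state is early in both paths.

What about the two ring products? The reaction energy in electronic energy between the separate, relaxed molecules of the two sides at ωB97M-V/def2-TZVP//B3LYP-D3(BJ)/def2-SVP in the gas phase on the substituted carbon at substituted carbon path, -93.4 kcal/mol, and that on the substituted carbon at unsubstituted carbon path, -94.0 kcal/mol, are about the same. The method behind the geometries has its own pair of barriers, and the barrier in electronic energy above the separated molecules at B3LYP-D3(BJ)/def2-SVP in the gas phase on the substituted carbon at substituted carbon path, -0.5 kcal/mol, is higher than that on the substituted carbon at unsubstituted carbon path, -1.8 kcal/mol.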